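The first thought on seeing the structures would be of two opposite charges side by side. The reaction as drawn is `c1cccc2c(cccc12)[C@@H]1CCC[C@H]([C@@:6]([NH2+:8]CCC)(OCC(F)(F)F)[O-:5])O1.c1[c:11]([nH:3]ccc1)=[O:4]>>c1cccc2cccc([C@@H]3CCC[C@H]([C@:6]([OH:5])(OCC(F)(F)F)[NH:8]CCC)O3)c12.c1ccc[n:3][c:11]1[OH:4]`. In the substrate, C6 carries N8, O5, the trifluoroethoxy oxygen and a carbon of a six-membered ring that contains one oxygen. That ring bears a naphthyl group on the carbon next to its oxygen, and a propyl group sits on N8. N8 bears a positive formal charge and O5 a negative one. The pyridone has H3 on N3 and O4 doubly bonded to C11. Between the two sides, O5-H3 and H8-O4 form, while N8-H8 and N3-H3 break. In the products, N8 and O5 are neutral, C11 bears a hydroxyl group, and N3 has no hydrogen. As drawn, the step is a proton relay via 2-pyridone that turns a zwitterionic tetrahedral adduct into the neutral form.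

The forecaster reasoned that the charge-separated reactants had only their two contacts with the pyridone to stabilise them. The forecaster judged O5 a very strong base and the ammonium nitrogen N8 a strong acid. The trifluoroethoxy group on C6 was expected to temper that basicity only slightly. Neutralising the adjacent charges should release much energy, and the step should therefore be strongly downhill, with an early and low transition state. The forecaster thought the cyclic arrangement of the two partners would suit two proton motions well. It expected the main cost to be the small reorganisation that shifts the protons while the pyridone changes tautomer. The barrier should therefore be low. The forecaster reasoned that the pull of O5 on H3 should be the leading event, since the contact between them should be short and polarised in the reactants. H3 should sit between N3 and O5 in the transition structure, with its bond to N3 well stretched. Because the step should be early, H3 was expected to lie slightly nearer N3, and the strong basicity of O5 should keep the gap small.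

Energies come next. Gas-phase electronic energy is meant, counted from the minimum at the start of the path, except where stated; at the reactant end the molecules lie together as one complex. Both energies and geometries are those of OrbMol v2 (a neural network potential). The computation finds a 4.9 kcal/mol barrier. The blind forecast of 2.0 kcal/mol for the barrier turned out 2.9 kcal/mol too low. The path started from one starting conformer.

The bonds come next. Here, the bond orders are of Wiberg's kind, computed with GFN2-xTB. The proton H8 is taken up at this point. The reactant shows an N8-H8 distance of 1.05 Å at the reactant end of the path, and the saddle point has N8-H8 measuring 1.34 Å in the transition structure. On the pyridone side, the computed structure has an H8-O4 distance of 1.17 Å at the saddle point, and the product shows H8-O4 at 0.99 Å at the end of the path. The bond orders for this proton are an N8-H8 bond order of 0.37 in the transition state and an H8-O4 bond order of 0.49. Around the two oxygens, the saddle point has an O5-C6 bond order of 1.19 and an O4-C11 bond order of 1.31.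

Now the proton H3. Its two bonds at the saddle point carry an N3-H3 bond order of 0.64 and an O5-H3 bond order of 0.24. On the nitrogen side, the computed geometries give N3-H3 of length 1.04 Å at the path's reactant end and N3-H3 measuring 1.13 Å in the transition structure. The guess of 1.22 Å for N3-H3 proved 0.09 Å too long. Set beside the other nitrogen, N3-H3 in the transition state, 1.13 Å, is shorter than N8-H8, 1.34 Å. The guess that the pull of O5 on H3 would lead did not hold, as the transfer of H8 is further along at the saddle point. On the oxygen side, the structures give O5-H3 at 1.41 Å at the saddle and O5-H3 measuring 1.00 Å at the path's end. The blind forecast of 1.28 Å for O5-H3 at the transition state ended up 0.13 Å too short. The potential imitates ωB97M-V/def2-TZVPD. The energy of the saddle point was lowered by three tenths of a kcal/mol, to agree with DFT on steps of this kind.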